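Bonds to make and break in `CC(C)/[CH:6]=[S+:8]/[O-:5].CCCC[C:7]#[CH:2]>>CCCC[C:7]1=[CH:2][C@@H:6](C(C)C)[S:8][O:5]1`: C6-C2 forms between the sulfine carbon and the terminal carbon of the alkyne, O5-C7 forms between the sulfine oxygen and the internal carbon of the alkyne, and no bond is drawn as breaking outright. C6-S8 drops to a single bond, and C2-C7 goes from a triple to a double bond. On the sulfine side, C6 carries one hydrogen and an isopropyl group and is double-bonded to S8. S8 in turn carries O5, with a formal plus charge on S8 and a formal minus charge on O5. The other molecule is a terminal alkyne with six carbons: C2 carries the alkyne hydrogen, and C7 carries a straight butyl chain. What is new in the product is a five-membered ring made up of O5, C7, C2, C6 and S8. Neither S8 nor O5 has a formal charge there, C6 is a stereocentre bearing its hydrogen and the isopropyl group, and C7 now bears O5 beside the butyl chain.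

A card (a summary in numbers, counted over reactions of one class) of this reaction's class rests on 35 reactions that we have computed ourselves; each is, as drawn, a 1,3-dipolar cycloaddition of a sulfine (a thiocarbonyl oxide) to an alkyne; these reactions all pair a thiocarbonyl S-oxide with a terminal alkyne; where a reaction has more than one path, the card counts the one that bonds the substituted carbon of the alkyne to the oxygen end of the dipole. Energies are electronic energies at ωB97M-V/def2-TZVP//B3LYP-D3(BJ)/def2-SVP in the gas phase; a barrier counts from the separated molecules. With 20.0 kcal/mol as their median, eight of ten of the card's barriers fall between 18.5 kcal/mol and 23.1 kcal/mol. For a member left out, the estimate by the others' median lies 1.4 kcal/mol from its calculated barrier on the mean; it comes within two kcal/mol for 66% of the members. The estimate for this reaction is 19.9 kcal/mol: the median of the members beside it. 20.5 kcal/mol is the barrier from this reaction's own calculation. This reaction's barrier falls inside the span of eight of ten of the card's barriers. By 0.6 kcal/mol the estimate is too low: a miss smaller than the card's mean error, 1.4 kcal/mol. At the saddle point, the card has C6-C2 between 2.11 Å and 2.25 Å in eight of ten reactions and estimates 2.15 Å; calculated: 2.14 Å; the card has O5-C7 between 2.08 Å and 2.35 Å in eight of ten reactions and estimates 2.25 Å; calculated: 2.29 Å.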